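The pentafluorophenyl member is drawn as `Fc1c(F)c(F)c([S@:5]([S:2][CH3:8])=[O:4])c(F)c1F>>[CH2:8]=[S:2].Fc1c(F)c(F)c([S:5][OH:4])c(F)c1F`, and the cyanomethyl member as `N#CC[S@:5]([S:2][CH3:8])=[O:4]>>[CH2:8]=[S:2].N#CC[S:5][OH:4]`. Taken from left to right as drawn, each of the two reactions is a syn elimination of a thiosulfinate over five centres, giving a thiocarbonyl compound and a sulfenic acid.

The single change between the two structures is the group on S5: the pentafluorophenyl member has a pentafluorophenyl ring there, bonded through one ring carbon, and the cyanomethyl member has a methylene carbon that carries the cyano group. On the left-hand side of each reaction stands one molecule, the thiosulfinate. In it S5 bears the group, O4 and S2, and S2 bears the methyl carbon C8, of whose three hydrogens H8 is one. On the right-hand side stand two molecules: the thiocarbonyl compound, built from C8 and S2 and identical in the two members, and the sulfenic acid, built from the group, S5, O4 and H8. The right-hand side has one new bond, H8-O4. Two bonds are gone, H8-C8 and S2-S5. C8-S2 rises to a double bond, and S5-O4 drops to a single bond. On each side of the reaction the changed group stands directly on S5, an atom at two of these changes: in the thiosulfinate on the left and in the sulfenic acid on the right. The cyano group of the cyanomethyl member stands one carbon further off from S5, and the fluorine atoms of the pentafluorophenyl member stand on the ring, also further off.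

The level B3LYP-D3(BJ)/def2-SVP and electronic energy are common to the four reaction energies; which member has the lower, that is the more negative, reaction energy is said only for differences above 1.0 kcal/mol; reactants and products keep their gas-phase structures, and the solvent model is applied to these in a single-point calculation; right-hand side less left-hand side, taken between the separate, relaxed molecules of the two sides: that is either member's reaction energy. The reaction energies in the gas phase are 15.6 kcal/mol (the pentafluorophenyl member) and 19.6 kcal/mol (the cyanomethyl member); the pentafluorophenyl member's reaction energy is the lower of the two, by 4.0 kcal/mol. Taken in a conductor-like polarizable continuum model of acetonitrile, the reaction energy is 13.9 kcal/mol in the pentafluorophenyl member's case and 18.1 kcal/mol in the cyanomethyl member's; the difference comes to 4.2 kcal/mol, and the lower value belongs to the pentafluorophenyl member. The cyanomethyl member's reaction energy less the pentafluorophenyl member's equals the energy of an exchange on paper, in which the cyanomethyl member's reaction runs forwards and the pentafluorophenyl member's backwards. On going from the gas phase to the conductor-like model of acetonitrile the reaction energy of the pentafluorophenyl member shifts by -1.7 kcal/mol, the one of the cyanomethyl member by -1.5 kcal/mol; with its sign, the difference is +4.0 kcal/mol before and +4.2 kcal/mol after the change, 0.2 kcal/mol apart. Within the class (82 counted pairs from 64 reactions), a reaction energy shifts by 2.2 kcal/mol in the median, a difference by 0.5 kcal/mol (sizes only); eight in ten differences change by 1.1 kcal/mol at most; a lower member can be named in the gas phase in 65 pairs: in the conductor-like model of acetonitrile the same member is lower in 60, the other in none, and the call is too close in 5; the pairs counted for the class include this pair. Given a further pair from this class, no correction is applied: the difference in the gas phase is taken over in the conductor-like model of acetonitrile, and eight times out of ten that misses by 1.1 kcal/mol or less; the lower member stays the lower in 60 of 65 pairs that can be ranked; single reaction energies are shifted at least twice as much, 2.2 kcal/mol against 0.5 kcal/mol in the median; the accuracy of the continuum model is not what these counts test. This pair: a change of 0.2 kcal/mol in the difference, within the 1.1 kcal/mol that covers eight pairs in ten; the ranking is the same both times: the pentafluorophenyl member lies lower in the gas phase and in the conductor-like model of acetonitrile.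

How often such an estimate holds was counted on some computed cases of the class; for further cases it may hold less often.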